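On the board stand `[H]/N=[CH:9]/N.C=[C:6]=[CH:4][CH:2]=[O:14]>>[H]/N=[C:9](/N)[C:6](=C)/[CH:4]=[CH:2]\[OH:14]`, our first reaction, and `C[CH:11]=[O:5].C#[C:1][N:3](C)C>>C#[C:1][O:5][CH:11](C)[N:3](C)C`, our second reaction. When formamidine joins its carbon to the allenyl aldehyde, and when the ynamine swaps partners with acetaldehyde, how do the two barriers stand against each other, in electronic energy and in free energy?

We begin with the first reaction and with what goes in. On the left stands formamidine, one carbon that carries three things: an imine nitrogen with its hydrogen, an amino group, and a hydrogen of its own. We call that carbon C9 and its hydrogen H9. The partner is an allenyl aldehyde, a chain of four carbons: a methylene end, then C6, then C4, then C2. C6 is the middle carbon of the allene, double-bonded to the methylene end on one side and to C4 on the other. C4 bears one hydrogen, and C2 is the aldehyde carbon, with one hydrogen and with O14 double-bonded to it.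

Now we read the arrow. C9-C6 forms, a new carbon-carbon bond that joins the two molecules. C9-H9 breaks, and O14-H9 forms, which carries that hydrogen over to the oxygen at the other end of the chain. Three other bonds change their order, and the drawing shows each of them. C2-O14 drops to a single bond, C2-C4 rises to a double bond, and C6-C4 drops to a single bond. At the transition state the reacting atoms form a ring of six atoms, running C9, C6, C4, C2, O14, H9 and back to C9.

What stands on the right is one open-chain molecule. C9 keeps its imine nitrogen and its amino group, and where H9 sat there is now a carbon, C6. C6 holds on to its methylene end by a double bond and is singly bonded to C9 and C4. From C4 a double bond runs to C2, and C2 bears O14 with the former H9 on it. The aldehyde has become an enol, and the allene is gone.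

Turn to the second reaction. Acetaldehyde brings a methyl group, the carbonyl carbon C11 with its one hydrogen, and the carbonyl oxygen O5. The ynamine is a carbon-carbon triple bond with a hydrogen at its outer end and, at its inner carbon C1, the nitrogen N3, which carries two methyl groups. N3-C11 forms, and the dimethylamino group now sits on the carbonyl carbon. C1-O5 forms, and the oxygen now sits on the alkyne. N3-C1 breaks, and C11-O5 drops to a single bond. The triple bond stands on both sides of the arrow. At the transition state the reacting atoms form a ring of four atoms, running C11, O5, C1, N3 and back to C11. The right-hand side is again one molecule: O5 now bridges C1 and C11, with the ethynyl group on one side and, on the other, C11 holding its methyl group, its hydrogen and the dimethylamino group.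

Now we set the two drawings next to each other. Both hold eight heavy atoms, and both put an aldehyde on the left. In both, two bonds form and one breaks, and the carbon-oxygen double bond of the aldehyde ends as a single bond. The differences start with the atoms themselves: the first reaction has five carbons and two nitrogens, the second has six carbons and one nitrogen, and all three methyl groups on the board stand in the second. The ring of reacting atoms has six members in the first reaction and four in the second. The bond that breaks in the first reaction ends at hydrogen, and a new bond to hydrogen forms beside it; the bond that breaks in the second reaction joins nitrogen to carbon, and every hydrogen stays on the atom that held it. The products differ in kind too, an enol with an amidine on one side and an ether with an alkyne on one side.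

With both drawings in view, we note that one or more of the bonds that form or break in the first reaction end at a hydrogen atom, in the second reaction none does; both start from two molecules and end as one; the two are paired because their electronic barriers lie within 5.0 kcal/mol, their heavy atoms within three, they share no molecule and are not of one class.

All barriers here stand at ωB97M-V/def2-TZVP on geometries from B3LYP-D3(BJ)/def2-SVP in the gas phase; each barrier is counted from the separated molecules. Zero-point and thermal terms come from a frequency calculation at B3LYP-D3(BJ)/def2-SVP, at 298.15 K.

From electronic energy to free energy, the first reaction's barrier in kcal/mol reads 39.4 (electronic energy), 38.8 (zero-point energy added), 37.7 (enthalpy), 51.5 (free energy, harmonic, 1 atm), 49.7 (free energy, low modes after Grimme, 1 M).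

The barrier of the second reaction, kind by kind, in kcal/mol: 40.4 (electronic energy), 43.1 (with zero-point energy), 41.7 (enthalpy), 56.5 (free energy, harmonic, 1 atm), 54.8 (free energy, low modes after Grimme, 1 M).

Every atom on the left of each arrow reappears on the right of it, now inside one molecule. Moving the standard state from 1 atm to 1 M lowers both free-energy barriers by 1.9 kcal/mol at 298.15 K (RT ln 24.46): in each reaction two molecules become one saddle point. What is left of the last step once the standard state is set aside, +0.1 in the first reaction and +0.2 kcal/mol in the second, is the low modes' treatment after Grimme.

In electronic energy the two barriers lie within 1.0 kcal/mol of each other; in free energy (low modes after Grimme, 1 M) the second reaction's is the higher by 5.1 kcal/mol. Zero-point energy changes the first reaction's barrier less the second's by -3.3, the step to enthalpy by +0.3, the step to free energy by -1.0 and the last step by -0.1 kcal/mol: -4.1 kcal/mol in all, from -1.0 kcal/mol in electronic energy to -5.1 kcal/mol in free energy (low modes after Grimme, 1 M); a plus raises the first reaction's barrier against the second's. The largest of the four parts is that of zero-point energy; in 57 of every 100 pairs of this kind (a hydrogen at the changing bonds in one reaction alone; both from two molecules to one) drawn as this one is, computed alike, in which one step leads at all, the same step leads. Zero-point energy shifts the first reaction's barrier by -0.6 and the second reaction's by +2.7 kcal/mol; 3.3 kcal/mol lies between the two steps, and the lower one is the first reaction's.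

The bond C9-H9 sits on the formamidine carbon, between the imine nitrogen and the amino group. We count the bonds to hydrogen in both drawings, and the first reaction has eight modes above 2,500 cm-1 in the two separate molecules and seven at the saddle point; the second has eleven and eleven; in both the first count equals the number of bonds to hydrogen atoms; the first reaction has one such mode fewer at its saddle point and one bond to hydrogen that breaks, C9-H9; the second reaction has none fewer and none that breaks.

Splitting the stretches of the drawn bonds to hydrogen from everything else, we see that the first reaction's zero-point step has -4.1 from the modes above 2,500 cm-1 and +3.5 kcal/mol from all other modes together, the second's +0.5 and +2.2 kcal/mol: the part of the modes above 2,500 cm-1 is the lower in the first reaction, by 4.6 kcal/mol.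

Our pair has one hydrogen on the move in the formamidine reaction alone, and as in 67 of 100 pairs of this kind, the reaction with a hydrogen among the atoms whose bonds form or break has the lower zero-point step; this share is counted over all pairs of the kind, and asks only which zero-point step is the lower. Stretches of bonds to hydrogen make up the modes above 2,500 cm-1; the first reaction's saddle point has one such stretch fewer than the two separate molecules, that of the bond to hydrogen that breaks, and that stretch's zero-point energy comes off the barrier; all other modes together take back 1.3 kcal/mol of the 4.6 kcal/mol that the modes above 2,500 cm-1 put between the two zero-point steps.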